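In `c1coc(C[C:7]#[CH:9])n1.C[S:4][OH:1]>>C[S@:4](/[CH:9]=[CH:7]/Cc1ncco1)=[O:1]`, the bonds to be made are C7-H1 and C9-S4, and the bond to be broken is O1-H1. As drawn, from left to right, this step is a syn addition of a sulfenic acid to an alkyne over five centres, giving the vinyl sulfoxide. The alkyne partner, `[CH:9]#[C:7]Cc1ncco1`, is an oxazole whose ring carbon between the ring oxygen and the ring nitrogen carries a methylene group, and that methylene carbon is bonded to C7. C7 is joined to C9 by a triple bond, and C9 is the alkyne terminus, carrying one hydrogen. The sulfenic acid, `C[S:4][OH:1]`, has a methyl group on S4, a single bond from S4 to O1, and H1 on O1. The product, `C[S@@:4](=[O:1])/[CH:9]=[CH:7]/Cc1ncco1`, is a sulfoxide: S4 carries the methyl group, C9 and O1, and the sulfur-oxygen bond is drawn double. H1 passes from O1 to C7. In the product, C7 and C9 are joined by a double bond; C9 bears S4 and its hydrogen, and C7 bears the former H1 and the methylene carbon. Across that double bond, S4 and the methylene carbon stand on opposite sides as drawn, and S4 and H1 on the same side. S4 is drawn with a defined configuration. All energies are electronic energies in the gas phase; the geometries come from B3LYP-D3(BJ)/def2-SVP and stay the same at both levels; a reaction energy is the difference between the separate, relaxed molecules of the two sides. At B3LYP-D3(BJ)/def2-SVP this step's reaction energy is -28.0 kcal/mol; at B3LYP-D3(BJ)/def2-TZVP it is -33.8 kcal/mol, a shift of -5.8 kcal/mol. Among the 339 steps counted for this class, shifts run from -6.6 kcal/mol to -4.5 kcal/mol in eight cases of ten, with a median of -6.0 kcal/mol; this step is among those counted and lies inside that span. On a further step of the class, the class's rule gives that step's reaction energy at B3LYP-D3(BJ)/def2-TZVP as the one at B3LYP-D3(BJ)/def2-SVP less 6.0 kcal/mol; 1.5 kcal/mol is the margin, that span's farthest reach from its median; that margin is on the change of level alone. Worked on this step, -28.0 kcal/mol less 6.0 kcal/mol makes -34.0 kcal/mol; the calculation at B3LYP-D3(BJ)/def2-TZVP has -33.8 kcal/mol, a gap of 0.2 kcal/mol, inside the margin; if the 6.0 kcal/mol is left out, the gap comes to 5.8 kcal/mol.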